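`Br[C:6]([CH:5]=[CH2:1])=[CH2:9].FC(F)(F)[CH:8]=[O:7]>>FC(F)(F)[C@@H:8]1[CH2:1][CH:5]=[C:6](Br)[CH2:9][O:7]1`

`Br[C:6]([CH:5]=[CH2:1])=[CH2:9].C[CH:8]=[O:7]>>C[C@H:8]1[CH2:1][CH:5]=[C:6](Br)[CH2:9][O:7]1`

The pair shown is made of two reactions of a single class: from left to right as drawn, a hetero-Diels-Alder reaction of a diene with a heterodienophile each time.

The trifluoromethyl member and the methyl member share one diene on the left-hand side: a chain of four carbons, C1, C5, C6 and C9, with the double bonds C1-C5 and C6-C9 joined through the single bond C5-C6, and a bromine atom on C6. Its partner on that side in each member is an aldehyde, with the double bond C8-O7 and one hydrogen on C8. The right-hand side of each member is one molecule, a six-membered ring of the atoms C1, C5, C6, C9, O7 and C8. Two bonds form in both members: C1-C8 and C9-O7 are new on the right-hand side. C1-C5, C6-C9 and C8-O7 each drop to a single bond, and C5-C6 rises to a double bond. The two members differ in one group, the one on C8: the trifluoromethyl member carries a trifluoromethyl group there, the methyl member a methyl group. On the left-hand side this group sits on the carbonyl carbon C8, an atom whose bonds change. On the right-hand side it sits on the same atom, now the ring atom bonded to both O7 and C1.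

Two reaction energies within 1.0 kcal/mol of each other are too close to call; otherwise the more negative one is named as the lower; right-hand side less left-hand side, taken between the separate, relaxed molecules of the two sides: that is either member's reaction energy; the four reaction energies are electronic energies, computed at B3LYP-D3(BJ)/def2-SVP; structures are not part of the comparison: reactants and products are the gas-phase ones in both media. In the gas phase the trifluoromethyl member shows a reaction energy of -36.5 kcal/mol, the methyl member one of -27.8 kcal/mol: a difference of 8.7 kcal/mol, and the trifluoromethyl member lies lower. In a conductor-like polarizable continuum model of acetonitrile the reaction energy of the trifluoromethyl member is -35.1 kcal/mol and that of the methyl member -24.8 kcal/mol; the difference comes to 10.3 kcal/mol, and the lower value belongs to the trifluoromethyl member. The difference, the methyl member's reaction energy less the trifluoromethyl member's, is what a formal exchange would cost or give: the methyl member's reaction forwards together with the trifluoromethyl member's backwards. As the medium changes, the trifluoromethyl member's reaction energy shifts by +1.4 kcal/mol, the methyl member's by +3.0 kcal/mol; that takes the difference from +8.7 kcal/mol to +10.3 kcal/mol: a change of 1.6 kcal/mol. The count for this class covers 479 pairs built from 470 reactions: by size, reaction energies shift by 2.1 kcal/mol in the median and differences change by 0.6 kcal/mol; eight in ten differences change by no more than 1.3 kcal/mol; a lower member can be named in the gas phase in 337 pairs: in the conductor-like model of acetonitrile the same member is lower in 318, the other in 1, and the call is too close in 18; that count includes this pair. Given a further pair from this class, the difference in the gas phase is kept as the estimate in the conductor-like model of acetonitrile, with 1.3 kcal/mol either way covering eight cases out of ten; in 318 of the 337 ranked pairs the lower member stays the same; one reaction energy alone shifts by 2.1 kcal/mol in the median, at least double the 0.6 kcal/mol of a difference; agreement between the two settings is counted; the accuracy of the continuum model is a separate matter. In this pair the difference changes by 1.6 kcal/mol, outside the rule's 1.3 kcal/mol; the trifluoromethyl member stays the lower member, in the gas phase and in the conductor-like model of acetonitrile.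

How often such an estimate holds was counted on some computed cases of the class; for further cases it may hold less often.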